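Around the reacting atoms, as drawn in `[H]/[N:5]=[C:8](\[N:6]=C)[CH2:7][C:3](N)=O>>[H]/[N:5]=[C:8](\[N+:6](=C)[C:3](N)=O)[CH2-:7]`: C3 is the carbonyl carbon of an amide group, C7 is a methylene carbon between C3 and C8, and N6 is an imine nitrogen on C8 with a double bond to a terminal methylene carbon. In this step, as in every member of its class, a carbon-nitrogen bond forms and a carbon-carbon bond breaks; the members are steps that start from one molecule, all from two public data sets and recomputed here. The sorting looks at the changing bonds and at which of them share an atom, at nothing beyond in the molecule; the members hold up to 10 non-hydrogen atoms. The reactant is one uncharged open chain of eight non-hydrogen atoms. Besides C7 and N6, C8 bears a second imine nitrogen, N5, which carries a hydrogen. C3 has three neighbours: the carbonyl oxygen, the amino nitrogen and C7. N6 has two neighbours in the reactant, C8 and the terminal carbon. The path from C3 to N6 runs through C7 and C8, so two atoms stand between them. In this step the amide group changes its point of attachment from carbon to nitrogen: C7-C3 breaks and C3-N6 forms. The product bears the amide group on N6, which has three neighbours and a formal positive charge, and C7 is a terminal methylene carbon on C8 with a formal negative charge. Both barriers count from the minimum at the reactant end of the path, at B3LYP-D3(BJ)/def2-SVP in the gas phase, with geometries and harmonic frequencies of that level; in this class one molecule passes through the saddle point. The zero-point energy is the vibrational energy left at absolute zero; the saddle point's share less the starting point's is added to the electronic barrier. -2.6 kcal/mol: that is the correction of this step, whose barrier is 68.6 kcal/mol in electronic energy and 66.0 kcal/mol with zero-point energy. Four in five of 250 counted steps of the class show a correction from -3.1 kcal/mol to -1.7 kcal/mol, median -2.1 kcal/mol; this step's correction lies inside that range. To estimate a further step of this class, take 2.1 kcal/mol off its electronic barrier and expect to be within 1.0 kcal/mol, as for at least four in five counted steps. Here: 66.5 kcal/mol with the median correction, 66.0 kcal/mol by the calculation: 0.5 kcal/mol apart, inside the margin.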